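How does the open chain in `C[N+:8]([CH-:4][C:1](C1OCCO1)=[CH2:9])=[CH2:2]>>C[N:8]1[CH:4]=[C:1](C2OCCO2)[CH2:9][CH2:2]1` become a ring, and what does that cost?

Let us begin with what stands around the reacting atoms. C2 is a methylene end, double-bonded to N8, and N8 carries the positive charge and a methyl group. N8 is also bonded to C4, the carbon with the formal negative charge. C4 is joined to C1, which bears the dioxolane ring, and C1 is double-bonded to C9, the second methylene end. Read along the chain, the atoms run C2, N8, C4, C1, C9, so joining the two methylene ends gives a ring. The ring of the product as drawn has five members.

The step drawn here, read from left to right, is a 1,5-electrocyclisation of a C-vinyl azomethine ylide.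

One new bond appears in the drawing: C2-C9. C4-C1 rises to a double bond, while N8-C2 and C1-C9 each drop to a single bond. That leaves three questions for you to keep in mind. How far apart are C2 and C9 at the transition state? How far have the bonds changed there? And do the two methylene ends shift in charge on the way?

Take the distance now. The transition state has a C2-C9 distance of 2.49 Å at the transition state, and the new bond ends up with a C2-C9 distance of 1.54 Å at the product end of the path.

For the other two questions, we need a definition: the bond orders are of Wiberg's kind, in the IAO basis and the charges are IAO charges, at B3LYP-D3(BJ)/def2-SVP. C2-C9 stands at 32% of its change in bond order at the transition state. The three drawn bonds around it stand at C4-C1 with a bond order of 1.45, N8-C2 with a bond order of 1.29 and C1-C9 with a bond order of 1.43.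

Now the charges on the two ends. The calculation has -0.33 e on C2 at the reactant end of the path and -0.37 e on C9. The saddle point carries -0.28 e on C2 at the transition state and -0.34 e on C9.

Where does that place the saddle point on the path? The saddle point is early, and the path has a single stage.

How high is the climb, then? What follows is electronic energy at B3LYP-D3(BJ)/def2-TZVP on geometries from B3LYP-D3(BJ)/def2-SVP in the gas phase wherever nothing else is named, with each barrier counted from the reactant at its lowest located minimum. The ring closure has to pass an 11.0 kcal/mol barrier in electronic energy above the reactant at its lowest located minimum at B3LYP-D3(BJ)/def2-TZVP//B3LYP-D3(BJ)/def2-SVP in the gas phase.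

And where does the step end? It finishes with a reaction energy of -37.2 kcal/mol in electronic energy between the separate, relaxed molecules of the two sides at B3LYP-D3(BJ)/def2-TZVP//B3LYP-D3(BJ)/def2-SVP in the gas phase.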